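The bonds to make and break stand in `OC[C@@H]1[O:4][CH2:2][CH2:5]1>>OC[C@H]([O+:4]=[CH-:2])[CH3:5]`: C5-H2 forms, C2-H2 breaks and C5-C2 breaks. A class means here the same pattern of bonds that form, break or change their order, between the same elements; its members are steps of two public data sets, computed anew. The reactant, `OC[C@H]1[CH2:5][CH2:2][O:4]1`, is an oxetane: a four-membered ring of O4, C2, C5 and one unlabelled carbon. That unlabelled carbon is a stereocentre, drawn as such on both sides of the reaction; it is bonded to O4 and to C5, and it bears one hydrogen and a hydroxymethyl group. C2 is a ring methylene, bonded to O4 and C5, and it carries H2 and one further hydrogen. C5 is the other ring methylene, with two hydrogens of its own. O4 is the ring's ether oxygen, with two single bonds to carbon, no hydrogen and no formal charge. The hydroxyl group carries no label and stands as drawn on both sides. There is one molecule on each side, with the same atoms, and no reagent takes part. The step takes H2 off C2 and puts it on C5, and C5-C2 breaks in the same step. C2-O4 rises to a double bond, drawn with a formal plus charge on O4 and a formal minus charge on C2. The ring is gone in the product, `[CH-:2]=[O+:4][C@H]([CH3:5])CO`: C5 is now a methyl group on the old ring carbon, and C2 bears one hydrogen and O4 as its sole heavy neighbour. At the saddle point three of the four named atoms form a ring, and a bond that changes lies outside it. Both barriers are electronic energies in the gas phase, counted from the minimum at the reactant end of the path, on geometries from B3LYP-D3(BJ)/def2-SVP. -0.8 kcal/mol: by so much this step's barrier moves from M06-2X/def2-TZVP, 87.2 kcal/mol, to ωB97M-V/def2-TZVP, 86.4 kcal/mol. The class's own record, 223 steps computed alike: a median move of -0.8 kcal/mol, eight of ten from -2.2 kcal/mol to -0.2 kcal/mol: this step lies inside that span. Add the class's median to a barrier at M06-2X/def2-TZVP: in eight of ten or more of these steps the sum lay within 1.4 kcal/mol of the barrier at ωB97M-V/def2-TZVP; on a next step of the class allow for as much. For this step too the sum came within the allowance: 86.4 kcal/mol, 0.0 kcal/mol from its barrier at ωB97M-V/def2-TZVP; with nothing added the two barriers lie 0.8 kcal/mol apart; this step is itself among the 223 steps counted.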